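How high is the barrier for `COC(=O)[C:8]1=[C:4](OC)[N:2](C)[C:5](=[O:6])[C:10]1=[O:1]>>COC(=O)[C:8](/[C:4](OC)=[N:2]/C)=[C:10]=[O:1].[C-:5]#[O+:6]`, and what does its transition state look like?

The forecaster's first thought on seeing these structures was that C5-C10 should be the weakest bond in the ring. Before following that thought, let us read the drawing together. The ring has five atoms: N2, C4, C8, C10 and C5. C5 carries O6 and C10 carries O1. Two carbonyl groups stand side by side. N2 bears a methyl group, C4 a methoxy group, and C8 the ester group. As drawn, from left to right, this step is a loss of carbon monoxide from a pyrrole-2,3-dione to an imidoylketene. On the right-hand side C5 has gone off with O6 as carbon monoxide. N2-C5 and C5-C10 both break. N2-C4 rises to a double bond, C10-C8 rises to a double bond, C5-O6 rises to a triple bond, and C8-C4 drops to a single bond.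

What would one say with only this drawing in hand? The forecaster reasoned that C5-C10 joins two electron-poor carbons. It expected the break to let C10 relax at once into the ketene with O1. That bond should therefore be stretched a long way at the transition state. The forecaster judged N2-C5 to be a different case. It argued that donation from the nitrogen lone pair should stiffen this amide bond. It expected the methoxy group on C4 to feed further electron density into the nitrogen side of the ring. N2-C5 should then be stretched only modestly at the transition state. Then the height of the climb. The forecaster reasoned that carbon monoxide is a stable fragment to lose, but that the step as a whole should still cost energy. It guessed a barrier from those two considerations. The forecaster pictured the transition state as central, midway along the path.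

Now let us turn to the calculation, taking one question at a time. What follows is electronic energy at M06-2X/def2-TZVP on geometries from B3LYP-D3(BJ)/def2-SVP in the gas phase wherever nothing else is named, with each barrier counted from the reactant at its lowest located minimum. The first question is the shape of the path, and the path runs in one stage. At its top stands a saddle point with a single imaginary frequency of 210i cm-1. The balance of the whole step comes to a reaction energy of 30.5 kcal/mol in electronic energy between the separate, relaxed molecules of the two sides at M06-2X/def2-TZVP//B3LYP-D3(BJ)/def2-SVP in the gas phase. The climb itself comes out as a 43.2 kcal/mol barrier in electronic energy above the reactant at its lowest located minimum at M06-2X/def2-TZVP//B3LYP-D3(BJ)/def2-SVP in the gas phase. The blind forecast of 33.0 kcal/mol for the barrier in electronic energy above the reactant at its lowest located minimum at M06-2X/def2-TZVP//B3LYP-D3(BJ)/def2-SVP in the gas phase came out 10.2 kcal/mol too low.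

Next come the two ring bonds, one at a time, beginning with the bond to nitrogen. The path opens with an N2-C5 distance of 1.40 Å at the reactant end of the path and arrives at an N2-C5 distance of 2.12 Å at the transition state. The forecast of 1.62 Å for N2-C5 came out 0.50 Å too short. The bond between the two carbonyl carbons has its own pair of values. In the calculation it goes from a C5-C10 distance of 1.56 Å at the reactant end of the path to a C5-C10 distance of 2.26 Å at the transition state. The forecast of 2.05 Å for C5-C10 came out 0.21 Å too short.

How is the motion across the saddle point shared between them? N2-C5 makes up 40% of the stretching of the two breaking bonds in the imaginary mode, and C5-C10 makes up 60% of the stretching of the two breaking bonds in the imaginary mode.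

To see how far the bonds have changed, we need one more definition. By bond order is meant the Wiberg bond order in the IAO basis, by charge the IAO charge, at B3LYP-D3(BJ)/def2-SVP. The chain has N2-C4 with a bond order of 1.65 at the transition state, C10-C8 with a bond order of 1.43 and C8-C4 with a bond order of 1.03. The two carbonyl groups, for their part, show C5-O6 with a bond order of 2.34 and C10-O1 with a bond order of 2.04. Now the two breaking bonds: the bond order of N2-C5 at the transition state, 0.29, and that of C5-C10, 0.24, are about the same. N2-C5 has covered 74% of the way to its product bond order at the transition state, and C5-C10 has covered 72% of the way to its product bond order. The two breaking bonds have made 73% of their change in bond order on average. The blind forecast that the transition state would be central does not hold: this is a late transition state.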